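Four members of one ring closure differ in a single group: which quantity changes from member to member along with the barrier?

The answer begins with the drawing of the isopropyl member, `c1ccc([C:2]#[N+:6][CH2-:4])cc1.CC(C)[C:1]#[CH:7]>>CC(C)[C:1]1=[CH:7][C:2](c2ccccc2)=[N:6][CH2:4]1`. One reactant, `c1ccc([C:2]#[N+:6][CH2-:4])cc1`, is a chain of three heavy atoms on a phenyl ring: C2 carries the phenyl ring and is joined by a triple bond to N6, which bears the positive charge, and N6 is joined to C4, the methylene end, which bears the negative charge. The other reactant, `CC(C)[C:1]#[CH:7]`, holds a carbon-carbon triple bond between C1 and C7; C7 carries a hydrogen, and C1 carries the isopropyl group. Two bonds form. C2-C7 is a new bond from the phenyl-bearing carbon to the hydrogen-bearing end of the triple bond, and C4-C1 is a new bond from the methylene end to the group-bearing end. No bond breaks in the drawing. C7-C1 and C2-N6 are each drawn triple in the reactant and double in the product. The product, `CC(C)[C:1]1=[CH:7][C:2](c2ccccc2)=[N:6][CH2:4]1`, holds a ring of five atoms. Going round it, one meets C1, C7, C2, N6 and C4, and then C1 again. All four members share this frame and these labels. The 2-pyridyl product, `c1ccc([C:2]2=[N:6][CH2:4][C:1](c3ccccn3)=[CH:7]2)cc1`, shows the same connections, with the group on C1, the ring atom joined to C4 and C7.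

What differs sits on C1 alone, directly on the atom that takes up the new bond C4-C1. The four groups enter through `[CH:7]#[C:1]C(C)C` for isopropyl, `[CH:7]#[C:1]c1ccccn1` for 2-pyridyl, `[CH:7]#[C:1]c1ccc(F)cc1` for 4-fluorophenyl and `[CH:7]#[C:1]c1cccs1` for 2-thienyl. As drawn, they fall into two sets. The isopropyl group is joined to C1 through a saturated carbon that carries two methyl groups and a hydrogen. The other three are joined to C1 through a ring carbon. The 2-pyridyl and 4-fluorophenyl groups are six-membered rings, and the 2-thienyl group is a five-membered ring. In the 2-pyridyl group a ring nitrogen stands next to the carbon bound to C1, in the 2-thienyl group a ring sulfur stands in that place, and in the 4-fluorophenyl group the fluorine stands on the ring carbon opposite the one bound to C1. Three things are open: the height of the climb for each member, the state of the two new bonds at the transition state, and the energy of the whole reaction.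

Energies are needed now, and unless something else is named, barriers are counted from the separated molecules and given in electronic energy, in the gas phase, at ωB97M-V/def2-TZVP//B3LYP-D3(BJ)/def2-SVP. How high is the climb for each member? In rising order of the barrier in electronic energy above the separated molecules at ωB97M-V/def2-TZVP//B3LYP-D3(BJ)/def2-SVP in the gas phase: the 2-pyridyl member, 6.1 kcal/mol; the 4-fluorophenyl member, 8.6 kcal/mol, and the 2-thienyl member, 8.7 kcal/mol, about the same; the isopropyl member, 9.9 kcal/mol. The series spans a range of 3.8 kcal/mol between the lowest and the highest value of the barrier in electronic energy above the separated molecules at ωB97M-V/def2-TZVP//B3LYP-D3(BJ)/def2-SVP in the gas phase in the series. The same four transition states also carry a range of 4.9 kcal/mol between the lowest and the highest value of the barrier in electronic energy above the separated molecules at B3LYP-D3(BJ)/def2-SVP in the gas phase in the series.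

The next quantity is the geometry of the saddle point, taken one new bond at a time. How long is C2-C7 at the transition state in each member? In rising order of the length of C2-C7 at the transition state: the 2-thienyl member, 2.33 Å, and the 4-fluorophenyl member, 2.34 Å, and the 2-pyridyl member, 2.35 Å, about the same; the isopropyl member, 2.45 Å. And how long is C4-C1 in each member at that point? In rising order of the length of C4-C1 at the transition state: the isopropyl member, 2.51 Å; the 4-fluorophenyl member, 2.64 Å, and the 2-pyridyl member, 2.65 Å, and the 2-thienyl member, 2.66 Å, about the same.

A length is one measure of a new bond, and its bond order is another. How far has each new bond come on the way from the reactants to the product? For that question, the bond orders are of Wiberg's kind, in the IAO basis, at B3LYP-D3(BJ)/def2-SVP. For the place of the saddle point on the path as a whole, the transition state is early in all four members. Now the two new bonds, beginning with the group joined through a saturated carbon. Here, C2-C7 has made 18% of its change in bond order at the transition state of the isopropyl member, and C4-C1 has made 20% of its change in bond order. Set side by side, at the transition state of the isopropyl member, C4-C1 and C2-C7 are about equally far along. Turning to the three groups joined through a ring carbon, C2-C7 has made 21% of its change in bond order at the transition state of the 2-pyridyl member, and C4-C1 has made 13% of its change in bond order. Next, C2-C7 has made 22% of its change in bond order at the transition state of the 4-fluorophenyl member, and C4-C1 has made 15% of its change in bond order. Then, C2-C7 has made 22% of its change in bond order at the transition state of the 2-thienyl member, and C4-C1 has made 15% of its change in bond order.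

The last quantity belongs to the whole reaction, from the reactants to the ring. What does it come to for each member? In rising order of the reaction energy in electronic energy between the separate, relaxed molecules of the two sides at ωB97M-V/def2-TZVP//B3LYP-D3(BJ)/def2-SVP in the gas phase: the 2-pyridyl member, -100.2 kcal/mol; the 2-thienyl member, -98.2 kcal/mol; the 4-fluorophenyl member, -96.8 kcal/mol, and the isopropyl member, -96.2 kcal/mol, about the same. Does the reaction energy go along with the barrier here?

Among the four members, in every pair that differs in both, the lower barrier in electronic energy above the separated molecules at ωB97M-V/def2-TZVP//B3LYP-D3(BJ)/def2-SVP in the gas phase goes with the lower reaction energy between the separate, relaxed molecules of the two sides; in one further pair the barrier differs though the reaction energy does not.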